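The drawing, `C[Si](C)(C)O[C:1]1=[C:3](C)[CH2:9]O[CH2:4]1>>C[Si](C)(C)O[c:1]1[c:3](C)[cH:9]o[cH:4]1.[H][H]`, puts both reacting carbons, C4 and C9, on the ring oxygen. C4 is joined to C1, which carries the trimethylsilyloxy group, and C9 is joined to C3, which carries a methyl group.

As drawn, from left to right, this step is a loss of dihydrogen from a five-membered ring (a 1,4-elimination across the ring).

H4-C4 and C9-H9 break, H4-H9 forms, C4-C1 and C3-C9 gain double-bond character, and C1-C3 drops to a single bond. The product ring is a furan that keeps both groups, and dihydrogen leaves.

The forecaster pictured both hydrogens leaving in a single concerted event. The forecaster reasoned that H4 and H9 would have to approach each other over a long distance while their bonds to carbon were substantially broken. It expected a furan ring only partly formed at the saddle point. It judged that the ring oxygen would give no radical or ionic stabilization. For the overall energy, the forecaster reasoned that the two lost bonds would be paid for by the new H4-H9 bond, a new carbon-carbon pi bond and the gain from the furan ring. It judged that furan would give too little to cover the bill, so the step should be uphill in electronic energy. It expected the silyloxy and methyl groups to shift the reaction energy only slightly.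

What follows is electronic energy at ωB97M-V/def2-TZVP on geometries from B3LYP-D3(BJ)/def2-SVP in the gas phase wherever nothing else is named, with each barrier counted from the reactant at its lowest located minimum. The calculation puts the saddle point at a barrier of 56.2 kcal/mol in electronic energy above the reactant at its lowest located minimum at ωB97M-V/def2-TZVP//B3LYP-D3(BJ)/def2-SVP in the gas phase. On the height of this climb, the blind forecast of 58.0 kcal/mol for the barrier in electronic energy above the reactant at its lowest located minimum at ωB97M-V/def2-TZVP//B3LYP-D3(BJ)/def2-SVP in the gas phase was 1.8 kcal/mol too high, which counts as a hit.

Zero-point energy comes first: going from electronic energy to electronic energy with zero-point energy at B3LYP-D3(BJ)/def2-SVP in the gas phase lowers the barrier, counted from the reactant at its lowest located minimum, by 4.8 kcal/mol. With that term included, the saddle point stands at a barrier of 51.4 kcal/mol in electronic energy with zero-point energy above the reactant at its lowest located minimum at ωB97M-V/def2-TZVP//B3LYP-D3(BJ)/def2-SVP in the gas phase. Enthalpy is next: going from electronic energy to enthalpy at B3LYP-D3(BJ)/def2-SVP in the gas phase lowers the barrier, counted from the reactant at its lowest located minimum, by 5.1 kcal/mol. The enthalpy figure is a barrier of 51.1 kcal/mol in enthalpy above the reactant at its lowest located minimum at ωB97M-V/def2-TZVP//B3LYP-D3(BJ)/def2-SVP in the gas phase. Then comes free energy with every vibration treated as harmonic: going from electronic energy to free energy (harmonic, 1 atm) at B3LYP-D3(BJ)/def2-SVP in the gas phase lowers the barrier, counted from the reactant at its lowest located minimum, by 4.7 kcal/mol. That treatment yields a barrier of 51.5 kcal/mol in free energy (harmonic, 1 atm) above the reactant at its lowest located minimum at ωB97M-V/def2-TZVP//B3LYP-D3(BJ)/def2-SVP in the gas phase.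

The treatment of low modes after Grimme gives each vibration an entropy between that of a harmonic oscillator and that of a free rotor, closer to the rotor the softer the vibration, while zero-point energy and enthalpy stay harmonic. With it, going from electronic energy to free energy (low modes after Grimme, 1 atm) at B3LYP-D3(BJ)/def2-SVP in the gas phase lowers the barrier, counted from the reactant at its lowest located minimum, by 4.5 kcal/mol. The saddle point then stands at a barrier of 51.7 kcal/mol in free energy (low modes after Grimme, 1 atm) above the reactant at its lowest located minimum at ωB97M-V/def2-TZVP//B3LYP-D3(BJ)/def2-SVP in the gas phase.

The standard state comes last, and here the harmonic treatment gives a barrier of 51.5 kcal/mol in free energy (harmonic, 1 M) above the reactant at its lowest located minimum at ωB97M-V/def2-TZVP//B3LYP-D3(BJ)/def2-SVP in the gas phase. The Grimme treatment gives a barrier of 51.7 kcal/mol in free energy (low modes after Grimme, 1 M) above the reactant at its lowest located minimum at ωB97M-V/def2-TZVP//B3LYP-D3(BJ)/def2-SVP in the gas phase.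

The count can also start elsewhere, and the calculation has a barrier of 56.2 kcal/mol in electronic energy above the minimum at the reactant end of the path at ωB97M-V/def2-TZVP//B3LYP-D3(BJ)/def2-SVP in the gas phase.

Now to where the step leads. The path ends with a 16.9 kcal/mol reaction energy in electronic energy between the minima at the two ends of the path at ωB97M-V/def2-TZVP//B3LYP-D3(BJ)/def2-SVP in the gas phase. The two minima also show a 15.3 kcal/mol reaction energy in electronic energy between the minima at the two ends of the path at B3LYP-D3(BJ)/def2-SVP in the gas phase. The separate molecules show an 18.3 kcal/mol reaction energy in electronic energy between the separate, relaxed molecules of the two sides at ωB97M-V/def2-TZVP//B3LYP-D3(BJ)/def2-SVP in the gas phase. The blind forecast of 12.0 kcal/mol for the reaction energy in electronic energy between the separate, relaxed molecules of the two sides at ωB97M-V/def2-TZVP//B3LYP-D3(BJ)/def2-SVP in the gas phase was 6.3 kcal/mol too low.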